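Notes to self on one step: `CO[C:6](C)=[C:8]=O.C[C:3](F)=[C:5]=O>>CO[C@:6]1(C)[C:8](=O)[C@:3](C)(F)[C:5]1=O`.

The forecaster thought of a strongly uneven ring closure with one bond running well ahead of the other. The step drawn here, read from left to right, is a [2+2] cycloaddition of two ketenes to a cyclobutane-1,3-dione. Partner A is `CO[C:6](C)=[C:8]=O`, which bears C6 and C8, and partner B is `C[C:3](F)=[C:5]=O`, which bears C3 and C5.

Reading the drawing: C6 carries a methoxy group and a methyl group, and C8 is the carbonyl carbon of partner A. C3 carries fluorine and a methyl group, and C5 is the carbonyl carbon of partner B. C6-C5 and C8-C3 are the new bonds. C6-C8 drops to a single bond, and C3-C5 drops to a single bond as well. In the product the ring runs C6, C5, C3, C8, with an oxygen double-bonded to each of C5 and C8.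

The forecaster argued that the methoxy group would make C6 the best nucleophile present, but that reason is mistaken: such a π donor enriches the far carbon, C8, and C6 owes its nucleophilicity to being the ketene's β carbon. It reasoned that fluorine on C3 should make C5 the most electrophilic site. The forecaster concluded that C6 should attack C5 and that C8-C3 should close later as the two cumulated systems twist into the ring. The forecaster mistakenly pictured an enolate-like fragment growing on partner A and an acyl-anion-like fragment growing on partner B, whereas attack of C6 on C5 would make partner A acylium-like and partner B enolate-like. At the transition state it expected C6-C5 to be well advanced and C8-C3 to be still long. For the barrier, the forecaster reasoned that both cumulenes must bend and twist and that building the ring costs organization. It thought that the methoxy group and the fluorine would ease that cost somewhat by stabilizing the charge developing on C6 and C5. The forecaster judged that one bond largely made and the other still unmade would give a transition state that is central overall.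

Now the calculation, starting with the geometry of the saddle point. The optimised structure has C6-C5 measuring 1.98 Å at the transition state. The forecast of 1.85 Å for C6-C5 is 0.13 Å shorter than the calculated value and counts as a hit. The other forming bond comes in with C8-C3 measuring 2.83 Å. The forecast of 2.55 Å for C8-C3 is 0.28 Å shorter than the calculated value. For comparison, the ring has C6-C5 measuring 1.56 Å at the product end of the path, with C8-C3 measuring 1.56 Å.

Next, how far the bonding has gone. The bond orders are of Wiberg's kind, in the IAO basis and the charges are IAO charges, at B3LYP-D3(BJ)/def2-SVP. The saddle point carries a bond order of 0.42 for C6-C5 at the transition state, next to a bond order of 0.03 for C8-C3. The two bonds of the cumulenes stand at a bond order of 1.29 for C6-C8 and a bond order of 1.56 for C3-C5. C6-C5 stands at 47% of its change in bond order, and C8-C3 stands at 4% of its change in bond order. The two forming bonds have made 25% of their change in bond order on average. The blind forecast that the transition state would be central does not hold: the transition state is early.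

The motion across the saddle comes with a single imaginary frequency of 273i cm-1. C6-C5 makes up 93% of the stretching of the two forming bonds in the imaginary mode, and C8-C3 makes up 7% of the stretching of the two forming bonds in the imaginary mode.

What charge moves between the partners? Partner A has given up 0.37 e of charge at the transition state, and partner B has taken up 0.37 e of charge at the transition state. Atom by atom, the path has a charge of 0.01 e on C6 at the reactant end of the path and a charge of 0.08 e on C6 at the transition state. The carbonyl carbon of partner B shows a charge of 0.37 e on C5 at the reactant end of the path and a charge of 0.24 e on C5 at the transition state.

Which orbital pair stands closest? The gap from the HOMO of partner A to the LUMO of partner B at B3LYP-D3(BJ)/def2-SVP, 4.0 eV, is smaller than the gap from the HOMO of partner B to the LUMO of partner A at B3LYP-D3(BJ)/def2-SVP, 4.8 eV.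

Energies now. Energies are given in free energy (low modes after Grimme, 1 atm) at ωB97M-V/def2-TZVP//B3LYP-D3(BJ)/def2-SVP in the gas phase, unless something else is named, and a barrier is counted from the complex of the two partners. What does it cost to bend each molecule into shape? The electronic distortion energy of partner B at B3LYP-D3(BJ)/def2-SVP in the gas phase, 17.2 kcal/mol, is larger than that of partner A, 8.8 kcal/mol. Against that cost stands an electronic interaction energy of -28.2 kcal/mol between the two distorted partners at the transition state at B3LYP-D3(BJ)/def2-SVP in the gas phase. For the step as a whole the calculation has a reaction energy in free energy (low modes after Grimme, 1 atm) between the minima at the two ends of the path at ωB97M-V/def2-TZVP//B3LYP-D3(BJ)/def2-SVP in the gas phase that comes to -34.3 kcal/mol.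

How high is the step? The path crosses an 8.8 kcal/mol barrier in free energy (low modes after Grimme, 1 atm) above the complex of the two partners at ωB97M-V/def2-TZVP//B3LYP-D3(BJ)/def2-SVP in the gas phase. The blind forecast of 28.0 kcal/mol for the barrier in free energy (low modes after Grimme, 1 atm) above the complex of the two partners at ωB97M-V/def2-TZVP//B3LYP-D3(BJ)/def2-SVP in the gas phase lies 19.2 kcal/mol over the calculated value.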